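The task: follow `CC(=O)[C:9](C)=[N+:8]=[N-:6].C[C:5]#[C:3]c1ccccn1>>CC(=O)[C@@:9]1(C)[N:8]=[N:6][C:3](c2ccccn2)=[C:5]1C` from the reactant end to the product end, say where the transition state lies, and say how high the barrier is.

Two bonds form: C9-C5 and N6-C3. The drawing shows no bond that breaks. In `CC(=O)[C:9](C)=[N+:8]=[N-:6]` the atoms C9, N8 and N6 stand in a chain, with a formal positive charge on N8 and a formal negative charge on N6. C9 also carries a methyl group and an acetyl group. In `C[C:5]#[C:3]c1ccccn1` C5 and C3 are joined by a triple bond; C5 carries a methyl group, and C3 carries a pyridine ring, attached through the ring carbon next to the ring nitrogen. C9 meets C5 at one end of the chain and N6 meets C3 at the other. Each end of the chain thus meets one end of the triple bond. In `CC(=O)[C@@:9]1(C)[N:8]=[N:6][C:3](c2ccccn2)=[C:5]1C` C9-N8 is a single bond and C5-C3 is a double bond, and both formal charges are gone. The new ring has five atoms: C9, N8, N6, C3 and C5. C9 now bears four different groups: the methyl group, the acetyl group, N8 and C5.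

As drawn, from left to right, this step is a 1,3-dipolar cycloaddition of a diazo compound to an alkyne.

For the path, energies are given in electronic energy at B3LYP-D3(BJ)/def2-SVP in the gas phase and a barrier is counted from the complex of the two partners, unless something else is named. Throughout, bond orders are Wiberg bond orders in the IAO basis. The lengths and bond orders of C9-C5 and N6-C3 are the numbers to watch. In the calculation, the point at 25% of the stretch of the path in which the bonds change has an electronic energy at B3LYP-D3(BJ)/def2-SVP in the gas phase of 24.5 kcal/mol above the complex of the two partners, with 2.32 Å for C9-C5 (bond order 0.21), 2.35 Å for N6-C3 (0.18).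

Where does the transition state lie? The transition state is reached at 35% of the stretch of the path in which the bonds change. How far have the bond changes come there? Judged by how far the bond changes have come at the transition state, 29% on average (under 40% early, over 60% late), the transition state is early; the per cent of the stretch says where it lies on the way, which is another measure. How high is the transition state? The calculation finds a barrier of 25.8 kcal/mol at B3LYP-D3(BJ)/def2-SVP in the gas phase, in electronic energy, above the complex of the two partners. Beside it stands a barrier of 25.9 kcal/mol at ωB97M-V/def2-TZVP//B3LYP-D3(BJ)/def2-SVP in the gas phase, in electronic energy, above the complex of the two partners. The path runs in one stage.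

On the other side of the transition state, C9-C5 and N6-C3 are again the bonds to read. Next, the point at 98% of the stretch of the path in which the bonds change has an electronic energy at B3LYP-D3(BJ)/def2-SVP in the gas phase of 18.7 kcal/mol below the complex of the two partners, with 1.56 Å for C9-C5 (bond order 0.95), 1.55 Å for N6-C3 (0.99).

At 98% of that stretch the path is not yet at its end: the energy there lies 13.4 kcal/mol above the minimum at the product end of the path. The whole step has a reaction energy of -32.1 kcal/mol at B3LYP-D3(BJ)/def2-SVP in the gas phase, in electronic energy, between the minima at the two ends of the path. This step's reaction energy is better taken from ωB97M-V/def2-TZVP, which on the same geometries gives -40.0 kcal/mol.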